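Start with the two molecules still apart and every bond as drawn. One partner is `COC(=O)[N-:1][N+:2](C)=[CH2:4]`: N1 bears the negative formal charge and the methoxycarbonyl group, N2 bears the positive formal charge and a methyl group, and C4 is the methylene end doubly bonded to N2. The other is `O=C[CH:6]=[CH2:5]`, in which the methylene end C5 is doubly bonded to C6, and C6 carries the aldehyde group. The product is `COC(=O)[N:1]1[N:2](C)[CH2:4][CH2:5][C@@H:6]1C=O`, a five-membered ring.

What has to happen can be read from these drawings. C4-C5 forms and N1-C6 forms, which closes the ring. C4-N2 drops to a single bond, and C5-C6 drops to a single bond. The structure studied at the top of the path is the exo one, with the aldehyde carbonyl group s-cis to the C5-C6 double bond.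

What the drawings leave open is a list of questions. Where do the four reacting atoms stand near the start of the stretch in which the bonds change? Do the two new bonds go in step, or one after the other? How high is the top of the path, and does the answer depend on the method?

Two conventions are needed before any number can be trusted. On the bonds, by bond order is meant the Wiberg bond order in the IAO basis, by charge the IAO charge. On the energies, energies are given in electronic energy at B3LYP-D3(BJ)/def2-SVP in the gas phase, unless something else is named, and a barrier is counted from the complex of the two partners.

Now the reactant end, where the thing to look at is the pair of contacts between the partners, carbon to carbon and nitrogen to carbon. In the calculation, at 2% of the stretch of the path in which the bonds change the electronic energy at B3LYP-D3(BJ)/def2-SVP in the gas phase is 1.7 kcal/mol above the complex of the two partners, with C4-C5 at 2.72 Å (bond order 0.09), N1-C6 at 2.60 Å (0.06).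

A sceptic next wants a point further toward the product, with the same two contacts and the energy side by side. There, at 51% of that stretch the energy is 0.5 kcal/mol, with C4-C5 at 1.86 Å (bond order 0.69), N1-C6 at 2.27 Å (0.35).

Two points are only two points. What does the whole path say on the sequence of the new bonds? Followed from end to end, along the path N1-C6 lags behind C4-C5.

That leaves the height. The path's own top amounts to a 4.9 kcal/mol barrier in electronic energy above the complex of the two partners at B3LYP-D3(BJ)/def2-SVP in the gas phase. Is one method enough to rely on? A second energy on the same geometry yields an 8.4 kcal/mol barrier in electronic energy above the complex of the two partners at ωB97M-V/def2-TZVP//B3LYP-D3(BJ)/def2-SVP in the gas phase.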